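I read the drawn reaction: `C[C:5](N)=[CH2:2].CC[NH:8][OH:1]>>CC[N@H+:8]([O-:1])[C:5](C)(N)[CH3:2]`. C5 carries a methyl group and an amino group, and it holds no hydrogen. Its double-bond partner C2 is a methylene end. In the other molecule N8 carries an ethyl group, one hydrogen and O1, and O1 carries H1. So the nitrogen and the oxygen are directly bonded. That settles the groups on the reacting atoms.

Now I take the changes one by one. N8-C5 forms. H1-C2 forms. O1-H1 breaks. C5-C2 drops to a single bond. That makes two new bonds and one lost bond in the same step. The product is drawn with a positive formal charge on N8 and a negative formal charge on O1. C2 has become a methyl group, so C5 now carries two methyl groups, the amino group and N8. The ethyl group stays on N8.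

I have the step clear. Now I want its barrier. The saddle point and the minima on both sides were optimised at B3LYP-D3(BJ)/def2-SVP. Every other level I use is a single point on those geometries. I have three such levels to go through.

Two questions are open. What does each change of level do to the barrier? And how high is the barrier at each level? I fix the convention now. Energies are given in electronic energy at B3LYP-D3(BJ)/def2-SVP in the gas phase, unless something else is named, and a barrier is counted from the separated molecules.

I take the shifts ahead of the barriers, one functional at a time. I begin with the dispersion term. At B3LYP-D3(BJ)/def2-SVP, in electronic energy, the D3(BJ) dispersion term lowers the barrier, counted from the separated molecules, by 6.7 kcal/mol. Next comes the second of the other levels. Going from B3LYP-D3(BJ)/def2-SVP to M06-2X/def2-TZVP//B3LYP-D3(BJ)/def2-SVP, in electronic energy in the gas phase, raises the barrier, counted from the separated molecules, by 11.0 kcal/mol. Now the third. Going from B3LYP-D3(BJ)/def2-SVP to ωB97M-V/def2-TZVP//B3LYP-D3(BJ)/def2-SVP, in electronic energy in the gas phase, raises the barrier, counted from the separated molecules, by 10.0 kcal/mol.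

I have the shifts. Now I turn to the barriers themselves, in the same order. In the calculation, the barrier in electronic energy above the separated molecules in the gas phase, always with the saddle point and the minima on both sides as optimised at B3LYP-D3(BJ)/def2-SVP, comes to 10.7 kcal/mol at B3LYP-D3(BJ)/def2-SVP, 17.4 kcal/mol at B3LYP/def2-SVP, 21.7 kcal/mol at M06-2X/def2-TZVP and 20.7 kcal/mol at ωB97M-V/def2-TZVP.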